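`[BH3-:8][NH3+:4].CCC[C@@H](C)[CH:3]=[O:6]`

Two bonds have to be made, H4-O6 and H8-C3, and two have to be broken, H4-N4 and B8-H8, in `[BH3-:8][NH3+:4].CCC[C@@H](C)[CH:3]=[O:6]>>[BH2:8][NH2:4].CCC[C@@H](C)[CH2:3][OH:6]`. As drawn, from left to right, this step is a transfer of two hydrogens from an amine borane to a carbonyl group. Take the drawing at its word and read it atom by atom. In `[BH3-:8][NH3+:4]`, N4 carries H4, B8 carries H8, and B8 and N4 are joined to each other. In `CCC[C@@H](C)[CH:3]=[O:6]`, C3 is doubly bonded to O6, and the stereocentre stands next to C3 in the carbon chain. On the other side of the arrow stand `[BH2:8][NH2:4]` and `CCC[C@@H](C)[CH2:3][OH:6]`. H4 ends on O6 and H8 ends on C3, and C3-O6 drops to a single bond. N4 gives up one hydrogen, B8 gives up the other, and each of the four listed bonds involves a hydrogen. B8 and N4 stay joined on both sides of the arrow, and C3 and O6 stay joined too. The stereocentre takes part in none of the four.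

What happens between the two sides is open, and a sceptic wants the terms defined. For the energies, barriers are counted from the complex of the two partners; unless something else is named they are given in electronic energy, in the gas phase, at B3LYP-D3(BJ)/def2-SVP. For the bonds, by bond order is meant the Wiberg bond order in the IAO basis. Over the whole way, the path runs in one stage.

Start with H4 and H8, the two hydrogens that change partners. Where do H4 and H8 stand on the climb towards the transition state? At 24% of the stretch of the path in which the bonds change the electronic energy at B3LYP-D3(BJ)/def2-SVP in the gas phase is 9.4 kcal/mol above the complex of the two partners, with H4-O6 at 1.56 Å (bond order 0.15), H8-C3 at 1.72 Å (0.16), H4-N4 at 1.06 Å (0.75), B8-H8 at 1.25 Å (0.79).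

Now the saddle point itself, with H4 and H8 still the atoms to watch. Where does the transition state lie? The transition state comes at 42% of the stretch of the path in which the bonds change. And how high does it stand? The calculation finds a barrier in electronic energy above the complex of the two partners at B3LYP-D3(BJ)/def2-SVP in the gas phase that comes to 11.7 kcal/mol, and beside it stands a barrier in electronic energy above the complex of the two partners at ωB97M-V/def2-TZVP//B3LYP-D3(BJ)/def2-SVP in the gas phase that comes to 14.7 kcal/mol. How much of the change in H4-O6, H8-C3, H4-N4 and B8-H8 has been made at that point? The four forming and breaking bonds have made 36% of their change in bond order at the transition state, on average: by that measure (under 40% early, over 60% late) it is early; where it lies on the way, in per cent of the stretch, is another measure.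

H4 sits between N4 and O6 here. Which has come further at the transition state, H4-O6 or H4-N4? At the transition state, H4-O6 and H4-N4 are about equally far along. H8 sits between B8 and C3 here. And which has come further of that pair, B8-H8 or H8-C3? B8-H8 and H8-C3 are about equally far along at the transition state.

Now on past the saddle point, to N4 and B8, the two atoms that give up their hydrogens. What is left of H4-N4 and B8-H8 beyond the transition state? At 51% of the stretch of the path in which the bonds change the electronic energy at B3LYP-D3(BJ)/def2-SVP in the gas phase is 7.5 kcal/mol above the complex of the two partners, with H4-O6 at 1.14 Å (bond order 0.52), H8-C3 at 1.26 Å (0.60), H4-N4 at 1.34 Å (0.37), B8-H8 at 1.47 Å (0.35). The point at 51% of that stretch is not the path's end: its energy stands 21.8 kcal/mol above the minimum at the product end of the path. The calculation gives a -14.3 kcal/mol reaction energy in electronic energy between the minima at the two ends of the path at B3LYP-D3(BJ)/def2-SVP in the gas phase.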